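Which bonds have to be made and broken in `C/[N+:3]([CH2-:4])=[CH:1]/C#N.C[C:6]#[CH:7]>>C[N:3]1[CH2:4][C:6](C)=[CH:7][C@@H:1]1C#N`?

As drawn, from left to right, this step is a 1,3-dipolar cycloaddition of an azomethine ylide to an alkyne.

Two bonds form, C1-C7 and C4-C6, and none breaks. C7-C6 drops from a triple to a double bond.

What sits at the reacting atoms? In the ylide, the positively charged nitrogen N3 carries a methyl group. It is bonded to C4, a methylene carbon with the formal negative charge, and by a double bond to C1, which bears one hydrogen and the cyano group. The partner is propyne: C7 is its terminal carbon with one hydrogen, and C6 bears the methyl group.

What does the product look like? It is a five-membered ring of N3, C4, C6, C7 and C1. Its nitrogen is neutral, the link from N3 to C1 is single, and C1 is a stereocentre, drawn with one configuration.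

The geometries are those optimised in the gas phase, and a solvent model enters by single-point energies on them; a barrier is counted from the separated molecules; the level is B3LYP-D3(BJ)/def2-SVP throughout, and the kind of energy is electronic.

This step has a barrier of 3.4 kcal/mol in the gas phase and one of 5.0 kcal/mol in a conductor-like polarizable continuum model of toluene: the change of medium shifts the barrier by +1.6 kcal/mol.

Across the 142 steps counted in this class, the shifts centre on a median of +1.4 kcal/mol, with eight of ten inside +1.0 kcal/mol to +1.7 kcal/mol; this step is one of the counted; it lies within that span.

If a further step of this class is in question, add 1.4 kcal/mol to its barrier in the gas phase to estimate the one in the conductor-like model of toluene; that estimate has a margin of 0.4 kcal/mol, the farthest that the span runs from its median; the margin speaks of the shift alone and leaves open whether the continuum model is right.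

On the present step 3.4 kcal/mol plus 1.4 kcal/mol comes out at 4.8 kcal/mol; the calculation in the conductor-like model of toluene gives 5.0 kcal/mol, so that 0.2 kcal/mol lies between the two, inside the margin; with nothing added the gap would be 1.6 kcal/mol.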